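`C[S@:5]([CH2:4][C:6](C=O)=[CH2:3])=[O:7]`

You have to make C3-O7 and break C4-S5 in this reaction: `C[S@:5]([CH2:4][C:6](C=O)=[CH2:3])=[O:7]>>C[S:5][O:7][CH2:3][C:6](C=O)=[CH2:4]`. The step drawn here, read from left to right, is a [2,3]-sigmatropic rearrangement of an allylic sulfoxide or selenoxide (the Mislow-Evans type). What do you start from? The reactant is an allylic sulfoxide: S5 carries a methyl group, the oxygen O7 through a double bond, and the methylene carbon C4. C4 is joined to C6, and C6 carries a formyl group and, through a double bond, the methylene end C3. What do you end with? The product is a sulfenate ester, in which O7 links S5 to C3. Which other bonds change as drawn? C3-C6 drops to a single bond, C6-C4 rises to a double bond, and S5-O7 drops to a single bond. And at the saddle point? There the reacting atoms form a ring of five atoms. No structure was relaxed in a solvent model: each such model acts on the gas-phase geometries as they are; the zero of every barrier is the reactant at its lowest located minimum; every barrier here is an electronic energy at B3LYP-D3(BJ)/def2-SVP. This step has a barrier of 13.2 kcal/mol in the gas phase and one of 14.2 kcal/mol in a conductor-like polarizable continuum model of toluene, and the shift is +1.0 kcal/mol. With 157 steps of this class counted, this change of medium moves the barrier by +1.5 kcal/mol in the median; +1.0 kcal/mol to +1.8 kcal/mol covers eight of ten steps; this step, itself counted, lies at the lower edge of that span. For a further step that belongs to this class, the class's rule gives that step's barrier in the conductor-like model of toluene as the one in the gas phase plus 1.5 kcal/mol, the margin being 0.5 kcal/mol (so far does the span reach from its median); such a margin leaves the continuum model's own error aside. Carried out on this step, the rule gives 13.2 kcal/mol plus 1.5 kcal/mol, that is 14.7 kcal/mol, beside 14.2 kcal/mol computed in the conductor-like model of toluene; the gap, 0.5 kcal/mol, lies inside the margin; with nothing added the gap would be 1.0 kcal/mol. Oxidised sulfur needs a larger basis than def2-SVP. B3LYP-D3(BJ)/def2-SVP puts this step's gas-phase barrier too low: on the same geometries ωB97M-V/def2-TZVP gives 24.2 kcal/mol.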